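Notes to self: one saddle point, several honest numbers for its height.

The step as drawn: `C/[CH:6]=[CH:3]/[CH2:9][CH2:4]/[CH:1]=[CH:8]/c1ccc(Cl)cc1>>C[C@@H:6]([CH:3]=[CH2:9])[C@@H:8](c1ccc(Cl)cc1)[CH:1]=[CH2:4]`. On the left, C6 carries a methyl group and C8 carries a para-chlorophenyl ring. Each of these carbons is one end of a double bond, C6-C3 on one side and C1-C8 on the other, and the methylene carbons C9 and C4 link the two double bonds. Reading left to right, C6-C8 forms, so the methyl-bearing and the aryl-bearing carbons become neighbours. C9-C4 breaks. C3-C9 rises to a double bond and C4-C1 rises to a double bond, while C6-C3 and C1-C8 each drop to a single bond. On the right, C6 and C8 are drawn as stereocentres, and C9 and C4 are methylene ends of two separate vinyl arms. The step drawn here, read from left to right, is a Cope rearrangement. At the transition state, C6, C3, C9, C4, C1 and C8 make up a ring of six atoms, in a chair.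

What is open: how high does this saddle point stand above the reactant? Where does that height go once the bare electronic energy gives way to other kinds of energy? Do the low modes or the standard state move it?

Unless something else is named, an energy here is an electronic energy at ωB97M-V/def2-TZVP on geometries from B3LYP-D3(BJ)/def2-SVP in the gas phase and a barrier is counted from the reactant at its lowest located minimum. The calculation gives a barrier of 39.3 kcal/mol in electronic energy above the reactant at its lowest located minimum at ωB97M-V/def2-TZVP//B3LYP-D3(BJ)/def2-SVP in the gas phase.

What does the zero point do? With zero-point energy included, the step has a barrier of 38.2 kcal/mol in electronic energy with zero-point energy above the reactant at its lowest located minimum at ωB97M-V/def2-TZVP//B3LYP-D3(BJ)/def2-SVP in the gas phase. Beside that, at B3LYP-D3(BJ)/def2-SVP in the gas phase, electronic energy with zero-point energy in place of electronic energy lowers the barrier, counted from the reactant at its lowest located minimum, by 1.1 kcal/mol.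

Next kind along. The enthalpy of activation is the enthalpy difference between the saddle point and the reactant: electronic energy plus zero-point energy, thermal energy and the pressure-volume term. For this step the computed value is a barrier of 37.5 kcal/mol in enthalpy above the reactant at its lowest located minimum at ωB97M-V/def2-TZVP//B3LYP-D3(BJ)/def2-SVP in the gas phase. The matching shift: at B3LYP-D3(BJ)/def2-SVP in the gas phase, enthalpy in place of electronic energy lowers the barrier, counted from the reactant at its lowest located minimum, by 1.8 kcal/mol.

Now free energy. In the harmonic treatment, the saddle point stands at a barrier of 40.4 kcal/mol in free energy (harmonic, 1 atm) above the reactant at its lowest located minimum at ωB97M-V/def2-TZVP//B3LYP-D3(BJ)/def2-SVP in the gas phase. Beside it, at B3LYP-D3(BJ)/def2-SVP in the gas phase, free energy (harmonic, 1 atm) in place of electronic energy raises the barrier, counted from the reactant at its lowest located minimum, by 1.1 kcal/mol.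

And the low modes? Handled the Grimme way, they give a barrier of 39.5 kcal/mol in free energy (low modes after Grimme, 1 atm) above the reactant at its lowest located minimum at ωB97M-V/def2-TZVP//B3LYP-D3(BJ)/def2-SVP in the gas phase.

Last setting, the standard state. The harmonic treatment there gives a barrier of 40.4 kcal/mol in free energy (harmonic, 1 M) above the reactant at its lowest located minimum at ωB97M-V/def2-TZVP//B3LYP-D3(BJ)/def2-SVP in the gas phase. With the Grimme low modes, the same change gives a barrier of 39.5 kcal/mol in free energy (low modes after Grimme, 1 M) above the reactant at its lowest located minimum at ωB97M-V/def2-TZVP//B3LYP-D3(BJ)/def2-SVP in the gas phase.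

Where does the step lead?

The step has a reaction energy of 5.0 kcal/mol in electronic energy between the minima at the two ends of the path at ωB97M-V/def2-TZVP//B3LYP-D3(BJ)/def2-SVP in the gas phase.

It also shows a reaction energy of 8.1 kcal/mol in electronic energy between the minima at the two ends of the path at B3LYP-D3(BJ)/def2-SVP in the gas phase.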